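How high is the barrier of this step, when one saddle point seems to carry so many different numbers?

Begin with the drawing, `COC(C[N:5](C)C)OC.N#C[CH2:1][Br:9]>>COC(C[N+:5](C)(C)[CH2:1]C#N)OC.[Br-:9]`, and read the groups around the reacting atoms. N5 carries two methyl groups and a methylene group, and that methylene is joined to a carbon bearing two methoxy groups. C1 is a methylene carbon that sits between the cyano group and Br9. Two bonds change: N5-C1 forms and C1-Br9 breaks. N5 ends with four carbon neighbours and a formal positive charge, and Br9 leaves as bromide.

As drawn, from left to right, this step is a Menshutkin reaction (an amine with an alkyl halide).

Now think about what someone would predict before seeing any number. The forecaster reasoned that the oxygens of the acetal would pull some density from N5 and reduce its nucleophilicity slightly. It reasoned that N5 would still behave as an ordinary tertiary amine. The forecaster argued that the cyano group would make C1 an especially good substitution site and that bromide would be a good leaving group. It expected a barrier somewhat below that of an unactivated alkyl bromide. The forecaster expected the separated ions to lie below the neutral reactants. It reasoned that the continuum should compensate the charge separation only in part.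

Now we can place the numbers, and first we need a convention: energies are given in electronic energy at ωB97M-V/def2-TZVP//B3LYP-D3(BJ)/ma-def2-SVP (with p functions on hydrogen) in a conductor-like polarizable continuum model of acetonitrile, unless something else is named, and a barrier is counted from the separated molecules; the geometries were optimised in that medium too. On that footing the calculation finds a barrier of 11.3 kcal/mol in electronic energy above the separated molecules at ωB97M-V/def2-TZVP//B3LYP-D3(BJ)/ma-def2-SVP (with p functions on hydrogen) in a conductor-like polarizable continuum model of acetonitrile. The blind forecast of 17.0 kcal/mol for the barrier in electronic energy above the separated molecules at ωB97M-V/def2-TZVP//B3LYP-D3(BJ)/ma-def2-SVP (with p functions on hydrogen) in a conductor-like polarizable continuum model of acetonitrile came out 5.7 kcal/mol too high.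

That is your first number, and the saddle point stays the same through everything that comes next. What we change is the kind of energy. Zero-point energy is the energy of vibration that every molecule retains even in its lowest state. Including that term brings us to a barrier of 12.7 kcal/mol in electronic energy with zero-point energy above the separated molecules at ωB97M-V/def2-TZVP//B3LYP-D3(BJ)/ma-def2-SVP (with p functions on hydrogen) in a conductor-like polarizable continuum model of acetonitrile. The next kind gives a barrier of 12.8 kcal/mol in enthalpy above the separated molecules at ωB97M-V/def2-TZVP//B3LYP-D3(BJ)/ma-def2-SVP (with p functions on hydrogen) in a conductor-like polarizable continuum model of acetonitrile. Free energy then gives a barrier of 24.1 kcal/mol in free energy (harmonic, 1 atm) above the separated molecules at ωB97M-V/def2-TZVP//B3LYP-D3(BJ)/ma-def2-SVP (with p functions on hydrogen) in a conductor-like polarizable continuum model of acetonitrile. A different treatment of the low modes gives a barrier of 25.5 kcal/mol in free energy (low modes after Grimme, 1 atm) above the separated molecules at ωB97M-V/def2-TZVP//B3LYP-D3(BJ)/ma-def2-SVP (with p functions on hydrogen) in a conductor-like polarizable continuum model of acetonitrile. Going back to the harmonic treatment and changing the standard state gives a barrier of 22.2 kcal/mol in free energy (harmonic, 1 M) above the separated molecules at ωB97M-V/def2-TZVP//B3LYP-D3(BJ)/ma-def2-SVP (with p functions on hydrogen) in a conductor-like polarizable continuum model of acetonitrile. Making both changes at once gives a barrier of 23.6 kcal/mol in free energy (low modes after Grimme, 1 M) above the separated molecules at ωB97M-V/def2-TZVP//B3LYP-D3(BJ)/ma-def2-SVP (with p functions on hydrogen) in a conductor-like polarizable continuum model of acetonitrile.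

Every one of these values starts from the separated molecules. The two partners can also meet first in a complex, and the count can begin there instead. From that starting point the calculation reports a barrier of 14.8 kcal/mol in electronic energy above the complex of the two partners at ωB97M-V/def2-TZVP//B3LYP-D3(BJ)/ma-def2-SVP (with p functions on hydrogen) in a conductor-like polarizable continuum model of acetonitrile. The free-energy counterpart is a barrier of 16.5 kcal/mol in free energy (harmonic, 1 atm) above the complex of the two partners at ωB97M-V/def2-TZVP//B3LYP-D3(BJ)/ma-def2-SVP (with p functions on hydrogen) in a conductor-like polarizable continuum model of acetonitrile.

So much for the climb; now look at where the step leads.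

The step has a -22.0 kcal/mol reaction energy in electronic energy between the minima at the two ends of the path at ωB97M-V/def2-TZVP//B3LYP-D3(BJ)/ma-def2-SVP (with p functions on hydrogen) in a conductor-like polarizable continuum model of acetonitrile. It also has a -23.0 kcal/mol reaction energy in electronic energy between the minima at the two ends of the path at B3LYP-D3(BJ)/ma-def2-SVP (with p functions on hydrogen) in a conductor-like polarizable continuum model of acetonitrile. It shows a -19.6 kcal/mol reaction energy in electronic energy between the separate, relaxed molecules of the two sides at ωB97M-V/def2-TZVP//B3LYP-D3(BJ)/ma-def2-SVP (with p functions on hydrogen) in a conductor-like polarizable continuum model of acetonitrile. The blind forecast of -10.0 kcal/mol for the reaction energy in electronic energy between the separate, relaxed molecules of the two sides at ωB97M-V/def2-TZVP//B3LYP-D3(BJ)/ma-def2-SVP (with p functions on hydrogen) in a conductor-like polarizable continuum model of acetonitrile came out 9.6 kcal/mol too high.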